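Notes on one pair: the formyl member `CO[C@H:2]1[CH:9]=[C:8](C=O)[C:3]1=O>>CO/[CH:2]=[CH:9]\[C:8](C=O)=[C:3]=O` and the isopropyl member `CO[C@@H:2]1[CH:9]=[C:8](C(C)C)[C:3]1=O>>CO/[CH:2]=[CH:9]\[C:8](C(C)C)=[C:3]=O`.

The pair shown is made of two reactions of a single class: from left to right as drawn, an electrocyclic ring opening of a cyclobutenone to a vinylketene each time.

One group is swapped between the two: C8 carries a formyl group in the formyl member and an isopropyl group in the isopropyl member. Left-hand side of each reaction: a cyclobutenone, whose ring has four carbon atoms. Going round that ring: C2, C3, C8, C9, and back to C2. C3 is the ketone carbon, C8 and C9 share the ring double bond, and C2 carries the methoxy group and a hydrogen. Right-hand side of each: an open-chain vinylketene, running from the methoxy group through C2, C9 and C8 to C3, with the ketene oxygen on C3. The bond changes are the same in both reactions. C3-C2 breaks, and the ring is gone. C9-C2 rises to a double bond. C3-C8 rises to a double bond. C8-C9 drops to a single bond. Now the swapped group: on the left-hand side it sits on the ring atom C8, between C3 and C9; on the right-hand side it sits on C8 as well, the ketene carbon between the same two atoms. So on both sides it is attached directly to an atom whose bonds change.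

A difference of 1.0 kcal/mol or less is too close to call; above that, the lower reaction energy is the more negative or less positive one; either member's reaction energy is a difference between the reactant and the product, each at its lowest located minimum: right-hand side less left-hand side; what is compared throughout is the reaction energy at B3LYP-D3(BJ)/def2-SVP in the gas phase; reactants and products keep the structures optimised at B3LYP-D3(BJ)/def2-SVP, where their harmonic frequencies are computed as well; in the zero-point-corrected energy each molecule's electronic energy is raised by the zero-point energy of its harmonic vibrations.

In electronic energy the reaction energy of the formyl member is -19.8 kcal/mol and that of the isopropyl member -4.6 kcal/mol: a difference of 15.2 kcal/mol, and the formyl member lies lower.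

For the reaction energy in the zero-point-corrected energy the calculation returns -20.0 kcal/mol for the formyl member and -5.3 kcal/mol for the isopropyl member: the formyl member is lower in reaction energy by 14.7 kcal/mol.

On paper, the isopropyl member's reaction forwards and the formyl member's backwards add up to an exchange, whose energy is the isopropyl member's reaction energy less the formyl member's.

The shifts from electronic energy to the zero-point-corrected energy are -0.2 kcal/mol (the formyl member) and -0.7 kcal/mol (the isopropyl member); the difference reads +15.2 kcal/mol in electronic energy and +14.7 kcal/mol in the zero-point-corrected energy and so changes by 0.5 kcal/mol.

In this class, where 275 pairs of 256 reactions are counted, a reaction energy shifts by 1.1 kcal/mol in the median, a difference by 0.2 kcal/mol (sizes only); eight in ten differences change by 0.4 kcal/mol at most; of 198 pairs with a lower member in electronic energy, that member is still the lower in the zero-point-corrected energy in 193, the other one in none, and the call is too close in 5; that count includes this pair.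

For one more pair from the class, the difference in the zero-point-corrected energy can be put equal to the one in electronic energy, a rule that is off by 0.4 kcal/mol or less eight times out of ten; the lower member stays the lower in 193 of 198 pairs that can be ranked; the 0.2 kcal/mol of a difference compares with 1.1 kcal/mol for a reaction energy on its own: at least double; the accuracy of the harmonic treatment is not what these counts test.

The rule, applied to this pair, misses by 0.5 kcal/mol, outside the 0.4 kcal/mol allowed; the ranking is the same both times: the formyl member lies lower in electronic energy and in the zero-point-corrected energy.

How often such an estimate holds was counted on some computed cases of the class; for further cases it may hold less often.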